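In the reaction `C=[C:4](N)[CH:5](C)[C-:3]=[NH2+:1]>>C=[C:4](N)/[C:3]([NH2:1])=[CH:5]\C`, C4 carries an amino group and a methylene end, C5 carries a methyl group and one hydrogen, and C3 is bonded to C5 and N1 alone. This step is classed by the bonds that change in it: a carbon-carbon bond forms, a carbon-carbon bond breaks, a carbon-carbon single bond becomes a double bond and a carbon-nitrogen double bond becomes a single bond; the other members are steps that start from one molecule, taken from a public data set and computed anew, that share this pattern. In the steps of one class the same bonds change and the same ones share an atom; the members have at most 10 non-hydrogen atoms. The reactant is an open-chain molecule, neutral overall, with two formal charges on neighbouring atoms: C3 has the negative charge and N1, which holds two hydrogens, has the positive one, and a double bond joins them. C3 has two neighbours and bears no hydrogen. C5 is a saturated carbon that links C3 to C4, and C4 is the inner carbon of a carbon-carbon double bond. In the step, C4 shifts from C5 to the adjacent C3: the C4-C5 bond breaks and the C3-C4 bond forms. C3-N1 drops to a single bond, and C3-C5 rises to a double bond. At the saddle point, C3, C4 and C5 form a ring of three atoms, and N1 lies outside it. The product is an uncharged conjugated diene in which C3 bears an amino group and C4, and C4 and the methyl group on C5 stand cis across the new double bond. Gas phase, electronic energies, barriers from the minimum at the reactant end of the path; the geometries come from B3LYP-D3(BJ)/def2-SVP. At B3LYP-D3(BJ)/def2-SVP this step's barrier is 39.6 kcal/mol, at ωB97M-V/def2-TZVP 42.0 kcal/mol: a move by +2.4 kcal/mol. The class's own record, 137 steps computed alike: a median move of +3.5 kcal/mol, eight of ten from +1.8 kcal/mol to +5.4 kcal/mol: this step lies inside that span. For a next step computed alike expect the barrier at ωB97M-V/def2-TZVP within 1.9 kcal/mol of its barrier at B3LYP-D3(BJ)/def2-SVP plus the class's median: it held in eight of ten or more of these steps. If nothing is added, this step's barrier at B3LYP-D3(BJ)/def2-SVP is 2.4 kcal/mol off the one at ωB97M-V/def2-TZVP; with the median added the sum reads 43.1 kcal/mol and misses by 1.1 kcal/mol: within the allowance. This step is one of the 137 steps counted.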